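Notes to self on the bromonitrile oxide plus enone case. Start with the drawing: `Br[C:5]#[N+:7][O-:3].CO[C:1]1=[CH:4]C(=O)CCC1>>CO[C@@:1]12CCCC(=O)[C@@H:4]1[C:5](Br)=[N:7][O:3]2`. In `Br[C:5]#[N+:7][O-:3]` the carbon C5 carries the bromine and is joined to N7, which bears the formal positive charge; O3 on the other side of N7 bears the negative one. In `CO[C:1]1=[CH:4]C(=O)CCC1` the ring is six-membered. C1 carries the methoxy group, and C4, its partner in the double bond, carries a hydrogen and sits next to the ketone carbonyl.

What has to happen to reach `CO[C@@:1]12CCCC(=O)[C@@H:4]1[C:5](Br)=[N:7][O:3]2`? C5-C4 forms and O3-C1 forms. C4-C1 drops to a single bond, and C5-N7 drops from a triple to a double bond. In the product C1 holds the methoxy group and O3, while C4 lies between the carbonyl carbon and C5, which keeps its bromine. At the saddle point the reacting atoms O3, N7, C5, C4 and C1 form a ring of five atoms.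

Now the energies, and the convention has to be fixed here: the level is B3LYP-D3(BJ)/def2-SVP in the gas phase and the energies are given in electronic energy, unless something else is named; a barrier is counted from the separated molecules. The saddle point and the minima on both sides were optimised at that level only; each other level is a single point on those structures.

Questions I want answered for later. How high is the barrier of this step? What does a change of level do to that number, with the structures left as they are?

Shifts come before the absolute values, one level after the other. For this saddle point, going from B3LYP-D3(BJ)/def2-SVP to PBE0-D3(BJ)/def2-TZVP//B3LYP-D3(BJ)/def2-SVP, in electronic energy in the gas phase, raises the barrier, counted from the separated molecules, by 3.7 kcal/mol. With the remaining level, going from B3LYP-D3(BJ)/def2-SVP to ωB97M-V/def2-TZVP//B3LYP-D3(BJ)/def2-SVP, in electronic energy in the gas phase, raises the barrier, counted from the separated molecules, by 5.1 kcal/mol.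

Then the barriers themselves, same order of levels: with the saddle point and the minima on both sides kept as optimised at B3LYP-D3(BJ)/def2-SVP, the barrier in electronic energy above the separated molecules in the gas phase comes to 5.3 kcal/mol at B3LYP-D3(BJ)/def2-SVP, 9.0 kcal/mol at PBE0-D3(BJ)/def2-TZVP and 10.4 kcal/mol at ωB97M-V/def2-TZVP.

Reaction energies get their own paragraph, again level by level. The calculation finds a reaction energy in electronic energy between the separate, relaxed molecules of the two sides at B3LYP-D3(BJ)/def2-SVP in the gas phase that comes to -42.7 kcal/mol. Next in line stands a reaction energy in electronic energy between the separate, relaxed molecules of the two sides at PBE0-D3(BJ)/def2-TZVP//B3LYP-D3(BJ)/def2-SVP in the gas phase that comes to -45.6 kcal/mol. The remaining single points yield a reaction energy in electronic energy between the separate, relaxed molecules of the two sides at ωB97M-V/def2-TZVP//B3LYP-D3(BJ)/def2-SVP in the gas phase that comes to -51.5 kcal/mol.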